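Bonds to make and break in `Clc1cccc(/[N:3]=[CH:7]/[CH:9]=[N+:1]=[N-:8])c1>>Clc1cccc(-[n:3]2[n:8][n:1][cH:9][cH:7]2)c1`: N3-N8 is the new one, and the list of breaks is empty.

The step drawn here, read from left to right, is a ring closure of an alpha-diazoimine to a 1,2,3-triazole.

Left-hand molecule: an open chain of five atoms, N3, C7, C9, N1 and N8, attached through N3 to a chlorophenyl ring, with the chlorine meta to N3. N3-C7 is the imine double bond of the chain, drawn with the chlorophenyl ring and C9 trans across it. C7 and C9 are the chain's two carbon-hydrogen units. The diazo group forms the far end: N1 carries the formal plus charge and the terminal N8 carries the formal minus charge.

Right-hand molecule: a neutral five-membered ring of N3, N8, N1, C9 and C7, with the chlorophenyl ring on N3. N3-N8 joins the two ends of the chain, so the ring closes, and N3 now has a third bond to a non-hydrogen atom. Written with localised double bonds, the ring has N3-C7 as a single bond: N3-C7 drops to a single bond. In the same drawing, C7-C9 rises to a double bond and C9-N1 drops to a single bond. The formal charges on N1 and N8 are gone on the right-hand side.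

Each reaction energy is the difference between the reactant and the product, each at its lowest located minimum: what the product side has, less what the reactant side has; the class is one in which one molecule becomes another; the level is B3LYP-D3(BJ)/def2-SVP in the gas phase, for geometries and harmonic frequencies too; free energies are for ideal gases at 298.15 K, each species at 1 atm. This step's reaction energy is -17.4 kcal/mol in electronic energy and -14.1 kcal/mol in free energy: a correction of +3.3 kcal/mol. The entropy term alone comes to +1.9 kcal/mol: as many molecules leave as entered, and what changes is mostly vibration; the rest of the correction, +1.4 kcal/mol, is zero-point energy and thermal enthalpy. Class aside, over 14,077 computed steps in which one molecule becomes another, none larger than 26 non-hydrogen atoms, around a median of 0.0 kcal/mol, four in five of the corrections lie from -1.7 kcal/mol to +2.8 kcal/mol; for any such step of a class not counted here the electronic reaction energy stands as the estimate; margin 2.8 kcal/mol. Among 92 counted steps of this class the median correction is +3.1 kcal/mol; +2.3 kcal/mol to +3.7 kcal/mol holds four in five; this step lies inside that range. For a further step of the class: add 3.1 kcal/mol to its electronic reaction energy to obtain the one in free energy; margin 0.8 kcal/mol (how far that range reaches from its median); it is the correction's spread that the margin measures: how accurate the reaction energy is at this level is another matter. Here the rule by the count of molecules leaves -17.4 kcal/mol as it stands, and the calculation gives -14.1 kcal/mol: a gap of 3.3 kcal/mol, outside that rule's margin of 2.8 kcal/mol. With the class's median instead, -17.4 kcal/mol plus 3.1 kcal/mol makes -14.3 kcal/mol, 0.2 kcal/mol away from the computed -14.1 kcal/mol, inside the class's margin of 0.8 kcal/mol; on this step the class's rule is the closer of the two.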